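The trimethylsilyl member: `C[Si](C)(C)[C:1]1=[CH:7][CH2:9][C:2](=[O:5])[C@H:3]1C>>C[Si](C)(C)/[C:1](=[CH:3]/C)[CH:7]=[CH2:9].[C-:2]#[O+:5]`

The 2-fluorophenyl member: `C[C@@H:3]1[C:2](=[O:5])[CH2:9][CH:7]=[C:1]1c1ccccc1F>>C/[CH:3]=[C:1](/c1ccccc1F)[CH:7]=[CH2:9].[C-:2]#[O+:5]`

Each of the two reactions drawn here, read from left to right, is a cheletropic loss of carbon monoxide from a cyclic ketone to a diene.

The single change between the two structures is the group on C1: a trimethylsilyl group in the trimethylsilyl member, a 2-fluorophenyl group in the 2-fluorophenyl member. All the other atoms are drawn alike in both. Each starting material is a cyclic ketone with a five-membered ring, which runs C1, C7, C9, C2, C3 and back to C1. C2 carries the carbonyl oxygen O5, C3 carries a methyl group and a hydrogen, C9 is a methylene, and C1 and C7 share the ring's carbon-carbon double bond.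

In both reactions C3-C2 and C9-C2 break, and the ring opens at the carbonyl carbon. C3-C1 rises to a double bond, C7-C9 rises to a double bond, C2-O5 rises to a triple bond, and C1-C7 drops to a single bond. The varied group stands on C1, an atom with no breaking bond of its own. C1 is next to C3, one end of a breaking bond. The products are carbon monoxide, made of C2 and O5, and an open-chain diene. Its carbon chain runs C9, C7, C1, C3, with the varied group on C1 and the methyl group on C3.

For either member a barrier is the height above the reactant at its lowest located minimum; all barriers here are electronic energies in the gas phase; one set of geometries, from B3LYP-D3(BJ)/def2-SVP, serves both levels; which barrier is the lower is said only for gaps over 1.0 kcal/mol.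

At B3LYP-D3(BJ)/def2-SVP the barrier is 56.1 kcal/mol for the trimethylsilyl member and 57.3 kcal/mol for the 2-fluorophenyl member; the trimethylsilyl member's is the lower by 1.2 kcal/mol.

At ωB97M-V/def2-TZVP the calculation gives 59.2 kcal/mol for the trimethylsilyl member and 59.8 kcal/mol for the 2-fluorophenyl member: the two lie 0.6 kcal/mol apart, too close to call.

The barriers move by +3.1 kcal/mol for the trimethylsilyl member and by +2.5 kcal/mol for the 2-fluorophenyl member between B3LYP-D3(BJ)/def2-SVP and ωB97M-V/def2-TZVP; the gap between the two, counted as the 2-fluorophenyl member's barrier less the trimethylsilyl member's, changes from +1.2 kcal/mol to +0.6 kcal/mol, by 0.6 kcal/mol.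

Taking the counted pairs of the class together, 320 pairs of 264 reactions, 2.5 kcal/mol is the median size of a barrier's move and 0.4 kcal/mol that of a gap's; eight of ten gaps move by 0.8 kcal/mol or less; counted over the 131 pairs whose gap is called at B3LYP-D3(BJ)/def2-SVP: the same order at ωB97M-V/def2-TZVP in 107, the other order in none, too close to call in 24; this pair is one of those counted.

As for a further pair of this class, carry the gap over from B3LYP-D3(BJ)/def2-SVP to ωB97M-V/def2-TZVP unchanged and allow 0.8 kcal/mol, which covers eight cases of ten; the barriers themselves move at least twice as far: 2.5 kcal/mol in the median against 0.4 kcal/mol; these numbers are on the change of level alone, not on how true either level is.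

This pair's own move of the gap, 0.6 kcal/mol, lies within the 0.8 kcal/mol that covers eight cases of ten; the order of the two is called at B3LYP-D3(BJ)/def2-SVP and too close to call at ωB97M-V/def2-TZVP.

How often such an estimate holds was counted on some computed cases of the class; for further cases it may hold less often.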